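How high does the barrier climb for this step? Start with the drawing, which holds everything needed for a first estimate: `Fc1cccc([C:1](CCc2cnnn2-c2ccccc2)=[O:4])c1.[IrH+:7]<-1<-2<-3<-45(<-[cH]6[cH]4[cH-]3[cH]2[cH]16)<-[NH:3](C)CC[O:5]5>>Fc1cccc([C@H:1](CCc2cnnn2-c2ccccc2)[OH:4])c1.[Ir+:7]<-1<-2<-3<-45(<-[cH]6[cH-]1[cH]2[cH]4[cH]36)[N:3](C)CC[O:5]5`. Arrows in the drawing mark atoms through which ligands lend electrons to the metal, and neighbouring carbons with arrows are held side-on as one unit. Behind both energies and geometries stands OrbMol v2, which is a neural network potential. At the start Ir7 bears cyclopentadienyl and an amino alkoxide. H7 sits on Ir7, and H3 sits on N3, which also holds a methyl group and a carbon chain running to O5. The partner is a ketone, with C1 carrying O4, a fluorophenyl ring and a chain that ends in a phenyl triazole. The whole is neutral, as the charges drawn on the metal and on its ring cancel. The two molecules make up a single complex at the start and at the end. What happens here is the reduction of a carbonyl group by an iridium hydride and the amine bound beside it. As the drawing has it, C1-H7 and O4-H3 form while Ir7-H7 and N3-H3 break. The aromatic ring on C1 points away from the ring ligand of Ir7, and the opposite arrangement was not computed.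

The forecaster saw the structures, the type of step, the method and a remark on the start, but no number. The forecaster read the step as a concerted outer-sphere transfer, with O4 already hydrogen bonded to H3 on N3 and the barrier mainly paying for moving H7 onto C1 and pyramidalising that carbon. It judged the hydride only moderately rich on the unmethylated ring, but helped by the anionic alkoxide O5, which, along with the forming amido N3, was taken to support the emerging unsaturated metal. The meta fluorine seemed to make C1 slightly more electrophilic, while the aryl ring stood to lose some conjugation as C1 pyramidalised. Strain was thought small, and the triazole-bearing chain mostly a spectator. The forecaster reasoned that hydride would lead and proton follow, with O4 taking H3 nearly as the hydride arrived, as nothing around the complex stabilised a charge-separated saddle. It expected a step running from roughly level to uphill and judged that this suggested a somewhat late saddle, with C1-H7 well advanced but still long and Ir7-H7 only a little stretched.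

Now for what came out. OrbMol v2 approximates ωB97M-V/def2-TZVPD, and a small network trained at this level on like steps corrected its electronic energies. The electronic energies hold no zero-point energy, while a hydrogen moves in this step. The scale is gas-phase electronic energy, from the starting form. The answer is a climb of 16.2 kcal/mol to the saddle point. The start is one located arrangement of the partners, in one conformer, which need not be the lowest. For the barrier the forecast came to 11.0 kcal/mol, 5.2 kcal/mol too low. The end lies at -0.1 kcal/mol against the start, which counts as level.

On to the geometry, hydride first. The hydride still bridges metal and carbon at the saddle point, nearer to carbon, while the proton is on the move. Ir7-H7 passes from 1.58 Å at the start to 1.91 Å in the transition structure. On Ir7-H7 at the transition state the forecaster offered 1.73 Å, which is 0.18 Å too short. C1-H7 runs from 1.21 Å at the saddle to 1.10 Å at the end. The guess for C1-H7 at the saddle, 1.52 Å, ended up 0.31 Å too long. The angle Ir7-H7-C1 measures 154° at the transition state.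

Then the proton. N3-H3 is 1.02 Å at the start and 1.18 Å at the transition state. No length is given for O4-H3 in the transition state, where the method is less certain. At the end O4-H3 measures 0.97 Å. The angle N3-H3-O4 is 170° at the saddle.

Carbonyl next. O4-C1 is 1.21 Å at the start, 1.33 Å in the transition state and 1.42 Å at the end.

Last check, the chelate. Ir7-N3 moves from 2.14 Å through 2.08 Å in the transition state to 1.94 Å. At the start Ir7-O5 is 2.06 Å, at the transition state 1.99 Å, at the end 1.96 Å.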